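In `CC(C)/[N:9]=[CH:3]/[N:8](C)[C:1](C)=O>>CC(C)[N:9]([C:1](C)=O)/[CH:3]=[N:8]/C`, C1-N9 forms. In the same step C1-N8 breaks. The step drawn here, read from left to right, is a 1,3-shift of an acyl group between the two nitrogens of an amidine. Three atoms stand in a row at the centre of the reactant: N9, C3 and N8. N9 bears an isopropyl group through that group's central carbon and is joined to C3 by a double bond. C3 is a methine carbon, so its one further substituent beyond N9 and N8 is a hydrogen. N8 has three single bonds, to C3, to a methyl group and to C1. C1 is the carbonyl carbon of an acetyl group, and it bears a methyl group and a doubly bonded oxygen besides its bond to N8. The reactant has a single acyl group, and it stands on the nitrogen that carries the methyl group. N9, the nitrogen with the isopropyl group, carries none. Reactant and product are isomers; neither holds a ring, and neither bears a formal charge. The methyl group on C1, the carbonyl oxygen, the methyl group on N8, the isopropyl group on N9 and the hydrogen on C3 all keep their bonds in this step. N8-C3 rises to a double bond. C3-N9 drops to a single bond. In the product N9 bears the acetyl group, the isopropyl group and C3, each through a single bond, and N8 bears the methyl group and its double bond to C3. The geometries come from B3LYP-D3(BJ)/def2-SVP; the barriers, electronic energies in the gas phase, count from the reactant at its lowest located minimum. At B3LYP/def2-SVP this step's barrier is 42.1 kcal/mol, at B3LYP-D3(BJ)/def2-SVP 40.9 kcal/mol: a move by -1.2 kcal/mol. Its class, 59 steps computed alike, has a median of -0.1 kcal/mol for that change, with eight of ten from -1.0 kcal/mol to +0.8 kcal/mol: this step lies under the lower end of that span. The class's median move, -0.1 kcal/mol, is small: what counts on a next step of this class computed alike is the allowance: the barrier at B3LYP/def2-SVP with the median added came within 0.9 kcal/mol of the barrier at B3LYP-D3(BJ)/def2-SVP in eight of ten or more of these steps. For this step the sum is 42.0 kcal/mol and the barrier at B3LYP-D3(BJ)/def2-SVP 40.9 kcal/mol: 1.1 kcal/mol apart, outside the allowance; taken as it is, the barrier at B3LYP/def2-SVP misses that at B3LYP-D3(BJ)/def2-SVP by 1.2 kcal/mol; this step is itself among the 59 steps counted.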